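Look at what sits on the reacting atoms before you think about anything else. Here is the diene, `Br/[CH:8]=[CH:7]/[CH:2]=[CH2:4]`: C8 carries a bromine and a hydrogen, and C4 at the other end is a methylene end with two hydrogens. Here is the alkyne, `O=[N+]([O-])[C:5]#[C:1]C(F)(F)F`: C5 carries a nitro group, and C1 carries a trifluoromethyl group. Each partner has two different ends. How many ways can you join them? Two, and each closes a new ring.

On the meta path, drawn as `Br/[CH:8]=[CH:7]/[CH:2]=[CH2:4].O=[N+]([O-])[C:5]#[C:1]C(F)(F)F>>O=[N+]([O-])[C:5]1=[C:1](C(F)(F)F)[C@H:8](Br)[CH:7]=[CH:2][CH2:4]1`, the C4-C5 bond forms and the C8-C1 bond forms, which puts the bromine-bearing carbon next to the carbon with the trifluoromethyl group. On the ortho path, drawn as `Br/[CH:8]=[CH:7]/[CH:2]=[CH2:4].O=[N+]([O-])[C:5]#[C:1]C(F)(F)F>>O=[N+]([O-])[C:5]1=[C:1](C(F)(F)F)[CH2:4][CH:2]=[CH:7][C@H:8]1Br`, the C4-C1 bond forms and the C8-C5 bond forms, which puts the bromine-bearing carbon next to the carbon with the nitro group. In both, the reacting atoms form a ring of six atoms at the transition state. In both, C2-C7 rises to a double bond, C1-C5 drops from a triple to a double bond, and C4-C2 and C7-C8 drop to single bonds. What differs is the pairing of the ends.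

Which pairing should come with the lower barrier? Try it from the structures alone, as a forecaster did before any calculation. The forecaster reasoned that the diene would act as the donor and the alkyne as the acceptor. The forecaster reasoned that the bromine on C8 would swell the donor orbital at the far carbon, C4. The forecaster argued that the nitro group would overpower the trifluoromethyl group and pull the acceptor orbital toward C1. A match of those two large ends should then favour the C4-C1 pairing, and the meta pairing should suffer from weaker overlap. The forecaster judged that the contacts around the bromine would roughly cancel between the paths. The forecaster expected that the ortho path would have the lower barrier, and that the gap between the two would come to a definite figure it wrote down.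

Now the energies: energies are given in electronic energy at ωB97M-V/def2-TZVP//B3LYP-D3(BJ)/def2-SVP in the gas phase and a barrier is counted from the separated molecules, unless something else is named. The blind forecast that the ortho path would have the lower barrier holds: the barrier in electronic energy above the separated molecules at ωB97M-V/def2-TZVP//B3LYP-D3(BJ)/def2-SVP in the gas phase on the meta path, 11.6 kcal/mol, is higher than that on the ortho path, 9.7 kcal/mol. As for the size of the gap, the blind forecast of 2.0 kcal/mol for the gap by which the ortho path would lie below the other, both barriers taken in electronic energy above the separated molecules at ωB97M-V/def2-TZVP//B3LYP-D3(BJ)/def2-SVP in the gas phase, came out 0.1 kcal/mol too large, which counts as a hit.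

What do the two saddle points look like? Start with a convention for the bonds: bond orders are Wiberg bond orders in the IAO basis, at B3LYP-D3(BJ)/def2-SVP. On the meta path, the optimised structure has lengths of 2.22 Å for C4-C5 and 2.60 Å for C8-C1 at the meta transition state. C4-C5 stands at 27% of its change in bond order, and C8-C1 stands at 17% of its change in bond order. Turn to the ortho path, where the saddle point shows lengths of 2.21 Å for C4-C1 and 2.62 Å for C8-C5 at the ortho transition state. C4-C1 stands at 29% of its change in bond order, and C8-C5 stands at 13% of its change in bond order. Where along the road do these structures stand? The transition state is early in both paths.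

Now put the paths side by side. The ortho path is favoured over the meta path, of the paths computed, and the barrier in electronic energy above the separated molecules at ωB97M-V/def2-TZVP//B3LYP-D3(BJ)/def2-SVP in the gas phase of the meta path lies 1.9 kcal/mol above that of the ortho path. What about the products at the far end of each path? The reaction energy in electronic energy between the separate, relaxed molecules of the two sides at ωB97M-V/def2-TZVP//B3LYP-D3(BJ)/def2-SVP in the gas phase on the ortho path, -85.0 kcal/mol, and that on the meta path, -84.7 kcal/mol, are about the same. One more comparison of the two barriers remains: the barrier in electronic energy above the separated molecules at B3LYP-D3(BJ)/def2-SVP in the gas phase on the ortho path, 3.3 kcal/mol, is lower than that on the meta path, 5.7 kcal/mol.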